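Which bonds are made and broken between the labelled atoms in `CCO[C:9]1=[C:5](C(=O)OC)[C@@H:1]2CC[C@H:3]1[C:7]2=[O:4]>>CCO[C:9]1=[CH:3]CC[CH:1]=[C:5]1C(=O)OC.[C-:7]#[O+:4]`?

As drawn, from left to right, this step is a cheletropic loss of carbon monoxide from a cyclic ketone to a diene.

C1-C7 and C3-C7 break, and no bond forms between atoms that start apart.

What is the reactant? It is a bicyclic ketone. Its six-membered carbocycle runs through C9, C5, C1, two methylene carbons and C3. C7 bridges this ring as a single carbon, joined to C1 and to C3, and it carries O4 as the carbonyl oxygen.

What sits at the reacting atoms? C1 and C3 each carry one hydrogen and one of the two methylene carbons. C1 is also bonded to C5, which bears the methyl ester group. C3 is also bonded to C9, which bears the ethoxy group. C5 and C9 are joined by the one carbon-carbon double bond of the reactant.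

What are the products? One is the six-membered ring diene `CCOC1=CCCC=C1C(=O)OC`, and the other is carbon monoxide, `[C-]#[O+]`.

Which bonds of the diene differ from the reactant as drawn? C1-C5 rises to a double bond, C9-C3 rises to a double bond, and C5-C9 drops to a single bond.

How is the departing fragment drawn? C7-O4, double in the ketone, is drawn triple in carbon monoxide, with a formal negative charge on C7 and a formal positive charge on O4.

Barriers are heights above the reactant at its lowest located minimum; all barriers rest on electronic energies from B3LYP-D3(BJ)/def2-SVP; nothing was optimised in a solvent model: the gas-phase geometries are kept, and the energy in such a model is computed on them as they are. This step has a barrier of 38.7 kcal/mol in the gas phase and one of 38.5 kcal/mol in a conductor-like polarizable continuum model of toluene; the shift with the change of medium is -0.2 kcal/mol. Among the steps counted for the class, 453 in all, the barrier shifts by a median of +1.1 kcal/mol, in eight of ten steps by +0.6 kcal/mol to +1.4 kcal/mol; this step belongs to those counted and lies below that span. Should a further step of the class come up, to get the barrier in the conductor-like model of toluene, add 1.1 kcal/mol to the one in the gas phase, plus or minus 0.5 kcal/mol (so far does the span reach from its median); the margin is on the shift alone, not on how true the continuum model is. This step's barrier by the rule is 38.7 kcal/mol plus 1.1 kcal/mol, which is 39.8 kcal/mol; computed in the conductor-like model of toluene, the barrier is 38.5 kcal/mol, and that leaves 1.3 kcal/mol, outside the margin; the barrier in the gas phase, left as it is, lies 0.2 kcal/mol from the value computed in the conductor-like model of toluene: nearer than the rule's estimate.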